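Trust nothing here but the drawing: `C[C:1]1(C)[O:9][CH:4]=[C:5]1c1cc(F)cc(F)c1>>C[C:1](C)=[C:5](c1cc(F)cc(F)c1)[CH:4]=[O:9]`. On the left, C1 carries two methyl groups and is bonded to O9 and C5. C5 carries a phenyl ring with two fluorines, each attached meta to C5, and C4 carries one hydrogen. C4 and C5 share a double bond, and O9 links C4 to C1. Count the ring atoms of the reactant and there are four, one of them oxygen. On the right, the two methyl groups still stand on C1, the fluorinated ring still stands on C5, and the hydrogen still stands on C4, which is now the carbon of an aldehyde group.

As drawn, from left to right, this step is a four-electron ring opening of a 2H-oxete.

Compare the two sides atom by atom. O9-C1 breaks. O9-C4 rises to a double bond. C5-C1 rises to a double bond. C4-C5 drops to a single bond. That much is drawn; a length or an energy is drawn nowhere.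

The numbers have to come from the calculation. For all of them, what follows is electronic energy at B3LYP-D3(BJ)/def2-SVP in the gas phase wherever nothing else is named, with each barrier counted from the minimum at the reactant end of the path. By bond order is meant the Wiberg bond order in the IAO basis, by charge the IAO charge.

The one bond drawn as breaking is O9-C1, and that is the bond to pin down. What length and bond order does O9-C1 have partway up the climb, and at what energy? Once 28% of the stretch of the path in which the bonds change lies behind, the electronic energy at B3LYP-D3(BJ)/def2-SVP in the gas phase has come to 18.3 kcal/mol above the minimum at the reactant end of the path; O9-C1 measures 1.83 Å (bond order 0.69).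

A sceptic asks for the midpoint as well. At what place on the stretch does O9-C1 pass the midpoint of its change? O9-C1 reaches half of its change at 54% of the stretch of the path in which the bonds change.

Now the saddle point itself: where does the transition state lie? 61% of that stretch lies before the transition state. How high must the atoms go to reach it? The calculation gives a barrier in electronic energy above the minimum at the reactant end of the path at B3LYP-D3(BJ)/def2-SVP in the gas phase that comes to 24.1 kcal/mol. Beside that figure stands a barrier in electronic energy above the minimum at the reactant end of the path at ωB97M-V/def2-TZVP//B3LYP-D3(BJ)/def2-SVP in the gas phase that comes to 27.8 kcal/mol.

How much of the change in O9-C1 is done at that saddle point? At the transition state the breaking bond stands at 59% of its change in bond order; under 40% counts as early and over 60% as late, so it is central; the per cent of the stretch measures something else, the place on the way. The path runs in one stage.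

One check remains, on the other side of the saddle point. What remains of O9-C1 there? Once 94% of the stretch of the path in which the bonds change lies behind, the electronic energy at B3LYP-D3(BJ)/def2-SVP in the gas phase has come to 18.9 kcal/mol above the minimum at the reactant end of the path; O9-C1 measures 2.34 Å (bond order 0.14).

At 94% of that stretch the path is not yet at its end: the energy there lies 37.3 kcal/mol above the minimum at the product end of the path. The calculation puts the whole step at a reaction energy of -18.4 kcal/mol in electronic energy between the minima at the two ends of the path at B3LYP-D3(BJ)/def2-SVP in the gas phase.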